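`FC(F)(F)[C:5]([CH:1]=[C:6]=[O:2])=[O:7].CS[C:10]#[CH:4]>>CS[c:10]1[o:7][c:5](C(F)(F)F)[cH:1][c:6](=[O:2])[cH:4]1`

`c1ccc([C:5]([CH:1]=[C:6]=[O:2])=[O:7])cc1.CS[C:10]#[CH:4]>>CS[c:10]1[o:7][c:5](-c2ccccc2)[cH:1][c:6](=[O:2])[cH:4]1`

Read from left to right, both reactions drawn here are of one class: each is a [4+2] cycloaddition of an alpha-oxoketene with an alkyne to a 4H-pyran-4-one.

The single change between the two structures is the group on C5: the trifluoromethyl member carries a trifluoromethyl group there, the phenyl member a phenyl ring. All else in the two drawings is common to both. Each alpha-oxoketene holds a ketone carbonyl, C5 double-bonded to O7, joined through C1, which bears a hydrogen, to the ketene carbon C6, itself double-bonded to O2. The partner in both reactions is one alkyne, with a methylthio group on C10 and a hydrogen on C4. Two bonds form, O7-C10 and C6-C4, and they join the two ends of the chain O7, C5, C1, C6 to the two alkyne carbons. As drawn, no bond breaks outright. C5-C1 rises to a double bond, while O7-C5 and C1-C6 each drop to a single bond. C10-C4, a triple bond in the alkyne, is a double bond in the product. The varied group stands on C5, an atom of the chain that forms no new bond and is bonded directly to O7, one end of the new bond O7-C10. Each product is a six-membered ring of C10, O7, C5, C1, C6 and C4. In that ring C6 carries O2 as a ketone, C10 bears the methylthio group, and C5 bears the varied group.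

Either member's barrier starts from the separated molecules; both kinds of energy are computed on one set of geometries, optimised at B3LYP-D3(BJ)/def2-SVP, with the harmonic frequencies from there; the barriers are given at B3LYP-D3(BJ)/def2-SVP, in the gas phase, all of them; two barriers that lie 1.0 kcal/mol or less apart count as too close to call; for the free energies every molecule counts as an ideal gas at 1 atm and 298.15 K; from two separated molecules a barrier in free energy also counts the free motion that is lost when the two move as one at the saddle point, which the electronic energy leaves out.

For the trifluoromethyl member the barrier in electronic energy is 2.1 kcal/mol, for the phenyl member it is 5.2 kcal/mol; the gap is 3.1 kcal/mol, and the lower barrier is the trifluoromethyl member's.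

In free energy the calculation gives 14.5 kcal/mol for the trifluoromethyl member and 18.6 kcal/mol for the phenyl member: the two lie 4.1 kcal/mol apart, and the trifluoromethyl member has the lower barrier.

Going from electronic energy to free energy, the barrier of the trifluoromethyl member moves by +12.4 kcal/mol, that of the phenyl member by +13.4 kcal/mol; the gap, the phenyl member's barrier less the trifluoromethyl member's, goes from +3.1 kcal/mol to +4.1 kcal/mol: a move of 1.0 kcal/mol.

For the 299 pairs counted in this class, which 216 reactions make up, the median size of a barrier's move is 12.7 kcal/mol, that of a gap's move 0.5 kcal/mol; 0.8 kcal/mol or less is the move of eight gaps in ten; of the 196 pairs whose gap is called in electronic energy, the order in free energy is the same in 170, the reverse in none and too close to call in 26; the count takes in this pair too.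

Turning to a further pair of the class, the gap in free energy is usually found within 0.8 kcal/mol of the gap in electronic energy; a single barrier is another matter: its median move, 12.7 kcal/mol, is at least twice the gap's, 0.5 kcal/mol; these numbers leave aside how near the harmonic treatment comes to the truth.

Worked on this pair: a move of 1.0 kcal/mol, beyond the allowance of 0.8 kcal/mol; the trifluoromethyl member has the lower barrier in electronic energy and in free energy alike: the order holds.

How often such an estimate holds was counted on some computed cases of the class; for further cases it may hold less often.

The electronic barriers are better taken from ωB97M-V/def2-TZVP, which on the same geometries gives 9.8 kcal/mol for the trifluoromethyl member and 13.2 kcal/mol for the phenyl member.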